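The reactant side holds two open-chain molecules, `FC(F)(F)[C:7]([CH:5]=[CH2:2])=[O:1]` and `CCO[CH:4]=[CH2:6]`: a vinyl ketone whose carbonyl carbon carries a trifluoromethyl group, and ethyl vinyl ether. The product `CCO[C@H:4]1[CH2:2][CH:5]=[C:7](C(F)(F)F)[O:1][CH2:6]1` is a six-membered ring with one oxygen atom in it and one double bond. Two bonds form, C2-C4 and O1-C6, and no bond breaks. In the calculation the reactant end of the path is one complex in which the two partners lie side by side.

The IAO charges on the labelled atoms, at B3LYP-D3(BJ)/def2-SVP, in e, each at the reactant end of the path, at the transition state and at the product end: C2 -0.20, -0.21, -0.26; C5 -0.20, -0.22, -0.21; C7 0.33, 0.20, 0.13; O1 -0.38, -0.42, -0.33; C4 0.08, 0.06, 0.09; C6 -0.41, -0.19, -0.06.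

C7 is the carbonyl carbon of the ketone, bonded to the trifluoromethyl group, to the carbonyl oxygen O1 and to the vinyl carbon C5. The computed charges show that on the way to the transition state C7 has become more negative by 0.13 e: the largest such shift among the labelled atoms. C6 is the terminal methylene carbon of the vinyl ether, the atom that becomes bonded to the ring oxygen in the product. Among the same charges, the largest shift toward positive charge among the labelled atoms on the way to the transition state is C6's: 0.22 e. By the transition state about half of the shift in charge on the labelled atoms has taken place.

Bond by bond, the Wiberg order (IAO basis, at B3LYP-D3(BJ)/def2-SVP) at the reactant end of the path, the transition state, the product end: C2-C4 0.00, 0.45, 0.98; O1-C6 0.01, 0.39, 0.93; C5-C7 1.05, 1.41, 1.78; C2-C5 1.88, 1.38, 1.03; C7-O1 1.83, 1.42, 1.06; C4-C6 1.83, 1.38, 0.98.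

The reacting atoms form a ring of six atoms at the exo transition state. The transition state has a single imaginary frequency of 559i cm-1; of the stretching of the two forming bonds in that mode C2-C4 makes up the largest share, 59%. Reactant end of the path, transition state, product end: in that order, the sum of the Wiberg orders of the changing bonds that end at one atom: C7 (C5-C7 and C7-O1): 2.88, 2.83, 2.84, all three within 0.10 of each other; C6 (O1-C6 and C4-C6): 1.84, 1.77, 1.91, the transition state's neither the lowest nor the highest of the three by as much as 0.10.

For the closure of the ring from the ketone and the vinyl ether the calculation gives a barrier of 28.4 kcal/mol in electronic energy above the separated molecules at ωB97M-V/def2-TZVP//B3LYP-D3(BJ)/def2-SVP in the gas phase.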